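`c1ccc(O[C@H:8]([CH2:9][CH:7]=[CH2:1])[CH:3]=[CH2:5])cc1>>c1ccc(O/[CH:8]=[CH:3]/[CH2:5][CH2:1][CH:7]=[CH2:9])cc1`

`CNC(=O)[C@H:8]([CH2:9][CH:7]=[CH2:1])[CH:3]=[CH2:5]>>CNC(=O)/[CH:8]=[CH:3]/[CH2:5][CH2:1][CH:7]=[CH2:9]`

The two reactions drawn here belong to one class: read from left to right, each is a Cope rearrangement.

The single change between the two structures is the group on C8: the phenoxy member bears a phenoxy group, bound to C8 through its oxygen, and the methylcarbamoyl member bears a methylcarbamoyl group, bound to C8 through its carbonyl carbon, with a methyl group on the amide nitrogen. The rest of the reactant is the same in both. C8 is a stereocentre with one hydrogen and two carbon arms: C3, double-bonded to the terminal C5, and C9, a methylene carbon joined to C7, which is double-bonded to the terminal C1. The six carbons C5, C3, C8, C9, C7 and C1 form an open chain with a double bond at each end. In both reactions the new bond C1-C5 forms and C9-C8 breaks. C7-C9 rises to a double bond, C8-C3 rises to a double bond, C1-C7 drops to a single bond and C3-C5 drops to a single bond. The changed group stands directly on a reacting atom: C8 is the atom that loses its bond to C9 and ends in the new double bond to C3. Each product is an open chain of six carbons, in the sequence C8, C3, C5, C1, C7, C9, with a terminal double bond C7-C9 and an internal double bond C8-C3, drawn trans, that carries the phenoxy group or the methylcarbamoyl group on C8.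

The geometries come from the gas phase for both media; the numbers compared are electronic energies at B3LYP-D3(BJ)/def2-SVP; the zero of both barriers is the reactant at its lowest located minimum; at 1.0 kcal/mol or less a gap counts as too close to call. In the gas phase one finds a barrier of 31.8 kcal/mol for the phenoxy member and of 30.2 kcal/mol for the methylcarbamoyl member, a gap of 1.6 kcal/mol with the methylcarbamoyl member as the lower. The barriers in a conductor-like polarizable continuum model of acetonitrile are 31.9 kcal/mol for the phenoxy member and 28.5 kcal/mol for the methylcarbamoyl member: the two lie 3.4 kcal/mol apart, and the methylcarbamoyl member has the lower barrier. The change from the gas phase to the conductor-like model of acetonitrile moves the phenoxy member's barrier by +0.1 kcal/mol and the methylcarbamoyl member's by -1.7 kcal/mol; with its sign, as the methylcarbamoyl member's barrier less the phenoxy member's, the gap reads -1.6 kcal/mol and then -3.4 kcal/mol: a move of 1.8 kcal/mol. With 249 pairs of 192 reactions of this class counted, a barrier's move has a median size of 0.2 kcal/mol, a gap's move one of 0.3 kcal/mol, and eight of ten gaps move by no more than 0.5 kcal/mol; the order that is called in the gas phase, in 150 pairs, stands in the conductor-like model of acetonitrile in 144, is turned round in none and is too close to call in 6; the count takes in this pair too. With a further pair of the class in view, the estimate of the gap in the conductor-like model of acetonitrile is the gap in the gas phase, to within 0.5 kcal/mol in eight cases of ten; a barrier's own median move, 0.2 kcal/mol, does not exceed a gap's 0.3 kcal/mol; these numbers leave aside how near the continuum model comes to the truth. For this pair the gap's move is 1.8 kcal/mol: beyond the 0.5 kcal/mol that covers eight cases of ten; the pair's order holds: the methylcarbamoyl member has the lower barrier in the gas phase and in the conductor-like model of acetonitrile.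

How often such an estimate holds was counted on some computed cases of the class; for further cases it may hold less often.

With the geometries unchanged, a better level, ωB97M-V/def2-TZVP, gives gas-phase barriers of 39.0 kcal/mol for the phenoxy member and 36.5 kcal/mol for the methylcarbamoyl member.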